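Let us look at what is on the board: `CS(=O)(=O)[N:9]=[N+:7]=[N-:5]` and `COC(OC)[C:1]#[CH:2]`. The methylsulfonyl group sits on N9, at one end of the azide, N7 is the middle atom and N5 is the far end. C1 carries the dimethyl acetal group and C2 carries a hydrogen. The product we are asked about is `COC(OC)[c:1]1[n:9](S(C)(=O)=O)[n:7][n:5][cH:2]1`, with the sulfonyl group still on N9. It holds a five-membered ring. As drawn, from left to right, this step is a 1,3-dipolar cycloaddition of an azide to an alkyne. Two bonds form, N9-C1 and N5-C2.

From these structures one would expect the methylsulfonyl group to pull electron density out of the azide and make it react faster than an alkyl azide would. The forecaster reasoned that joining N9 to C1 would bring the sulfonyl and acetal groups close, at some cost in energy. It reasoned that this cost would partly offset the electronic help. The alkyne would also have to bend as both new bonds form in a single transition state. For the reaction energy, one would expect a strongly negative value, with two pi bonds traded for two sigma bonds in a new delocalized ring. The forecaster thought that a sulfonyl group on a ring nitrogen would reduce that gain slightly.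

Now we need a convention for the energies: unless the sentence names something else, read every energy as electronic energy at ωB97M-V/def2-TZVP on geometries from B3LYP-D3(BJ)/def2-SVP in the gas phase and every barrier as measured from the separated molecules. The calculation gives the saddle point a 16.7 kcal/mol barrier above the separated molecules, in electronic energy at ωB97M-V/def2-TZVP//B3LYP-D3(BJ)/def2-SVP in the gas phase. The blind forecast of 24.0 kcal/mol for the barrier in electronic energy above the separated molecules at ωB97M-V/def2-TZVP//B3LYP-D3(BJ)/def2-SVP in the gas phase lies 7.3 kcal/mol over the calculated value.

We can now work through the kinds of energy. Zero-point energy comes in and we reach a 17.7 kcal/mol barrier above the separated molecules, in electronic energy with zero-point energy at ωB97M-V/def2-TZVP//B3LYP-D3(BJ)/def2-SVP in the gas phase. The enthalpy of activation is the enthalpy difference between the saddle point and the separated molecules, with zero-point and thermal energy included. Here we have a 17.2 kcal/mol barrier above the separated molecules, in enthalpy at ωB97M-V/def2-TZVP//B3LYP-D3(BJ)/def2-SVP in the gas phase. Free energy comes next, and harmonic modes give a 31.2 kcal/mol barrier above the separated molecules, in free energy (harmonic, 1 atm) at ωB97M-V/def2-TZVP//B3LYP-D3(BJ)/def2-SVP in the gas phase. With the low modes treated after Grimme we find a 31.8 kcal/mol barrier above the separated molecules, in free energy (low modes after Grimme, 1 atm) at ωB97M-V/def2-TZVP//B3LYP-D3(BJ)/def2-SVP in the gas phase. We then switch the standard state, and harmonic modes give a 29.3 kcal/mol barrier above the separated molecules, in free energy (harmonic, 1 M) at ωB97M-V/def2-TZVP//B3LYP-D3(BJ)/def2-SVP in the gas phase. The Grimme treatment there gives a 29.9 kcal/mol barrier above the separated molecules, in free energy (low modes after Grimme, 1 M) at ωB97M-V/def2-TZVP//B3LYP-D3(BJ)/def2-SVP in the gas phase.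

Now the end of the path. The step shows a reaction energy that comes to -61.8 kcal/mol between the minima at the two ends of the path, in electronic energy at ωB97M-V/def2-TZVP//B3LYP-D3(BJ)/def2-SVP in the gas phase. The geometry method gives a reaction energy that comes to -61.1 kcal/mol between the minima at the two ends of the path, in electronic energy at B3LYP-D3(BJ)/def2-SVP in the gas phase. The calculation also holds a reaction energy that comes to -68.2 kcal/mol between the separate, relaxed molecules of the two sides, in electronic energy at ωB97M-V/def2-TZVP//B3LYP-D3(BJ)/def2-SVP in the gas phase. The blind forecast of -55.0 kcal/mol for the reaction energy in electronic energy between the separate, relaxed molecules of the two sides at ωB97M-V/def2-TZVP//B3LYP-D3(BJ)/def2-SVP in the gas phase lies 13.2 kcal/mol over the calculated value.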